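`C[S@@H+:4][Si-:7](c1cc(F)cc(F)c1)c1cc(F)cc(F)c1`

Which bonds have to be made and which broken? Si7-H4 has to be made and S4-H4 has to be broken, in the reaction `C[S@@H+:4][Si-:7](c1cc(F)cc(F)c1)c1cc(F)cc(F)c1>>C[S:4][SiH:7](c1cc(F)cc(F)c1)c1cc(F)cc(F)c1`.

The step drawn here, read from left to right, is a shift of a hydrogen from sulfur to silicon in the Lewis adduct of a silylene with a single thiol molecule, the second half of the insertion into the S-H bond, computed in the gas phase.

What is the molecule on the left? It is one species that bears two formal charges, a positive charge on S4 and a negative charge on Si7. S4 has three neighbours: the carbon of a methyl group, H4 and Si7. Si7 also has three neighbours: S4 and one ring carbon from each of two aryl groups. It carries no hydrogen on this side.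

What are the two aryl groups? They are alike. Each is a phenyl ring bound to Si7, with a fluorine atom on each of its two meta positions. The ortho and para positions of each ring carry hydrogen.

What is the molecule on the right? It is a neutral silane with a methylsulfanyl group, and no atom in it bears a formal charge. S4 now has two neighbours, the methyl carbon and Si7. Si7 has four neighbours: S4, the former H4 and the two aryl ring carbons.

How do the two sides relate? They are isomers, with the same atoms on the left and on the right.

All energies are electronic energies in the gas phase; one set of geometries, optimised at B3LYP-D3(BJ)/def2-SVP, serves both levels; a reaction energy is the difference between the reactant and the product, each at its lowest located minimum.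

At B3LYP-D3(BJ)/def2-SVP this step's reaction energy is -45.8 kcal/mol; at ωB97M-V/def2-TZVP it is -48.1 kcal/mol: the reaction energy shifts by -2.3 kcal/mol.

Over 141 counted steps of this class, the same change of level shifts the reaction energy by -1.7 kcal/mol in the median, by -2.5 kcal/mol to -0.9 kcal/mol in eight of ten; this step is among those counted and lies inside that span.

Given a further step of the class, the estimate of the reaction energy at ωB97M-V/def2-TZVP is the value at B3LYP-D3(BJ)/def2-SVP less 1.7 kcal/mol, usually to within 0.8 kcal/mol, that span's farthest reach from its median; it is the shift's spread that the margin measures: how near either level comes to the true value is another matter.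

For this step the rule yields -45.8 kcal/mol less 1.7 kcal/mol, that is -47.5 kcal/mol; the value computed at ωB97M-V/def2-TZVP is -48.1 kcal/mol; the difference, 0.6 kcal/mol, is inside the margin; taken over unchanged, the value at B3LYP-D3(BJ)/def2-SVP would lie 2.3 kcal/mol from the one at ωB97M-V/def2-TZVP.

How often such an estimate holds was counted on some computed cases of the class; for further cases it may hold less often.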